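`C[C@@H:6]1[CH:8]=[C:1](Oc2ccccc2)[CH2:2][N:3]=[N:4]1`

Look for C6-N4 and C2-N3, the two bonds to be broken, and for the bonds to be made, in this reaction: `C[C@@H:6]1[CH:8]=[C:1](Oc2ccccc2)[CH2:2][N:3]=[N:4]1>>C/[CH:6]=[CH:8]/[C:1](Oc1ccccc1)=[CH2:2].[N:3]#[N:4]`.

The step drawn here, read from left to right, is a retro-Diels-Alder loss of dinitrogen from a 3,6-dihydropyridazine to a diene.

What do you start from? The reactant is a six-membered ring of four carbons and two nitrogens, and it carries a methyl group and a phenoxy group. C6 bears the methyl group and one hydrogen, is bonded to N4 and C8, and is a stereocentre as drawn. C8 has one hydrogen and a double bond to C1, and C1 bears the phenoxy group through its oxygen. C2 is a methylene carbon between C1 and N3, and N3 is double-bonded to N4.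

And what stands on the other side? You find two molecules: dinitrogen and an open-chain diene with the phenoxy group on C1.

Which bonds are gone? C6-N4 breaks and C2-N3 breaks, and neither nitrogen keeps a bond to carbon. Which are new? C6-C8 rises to a double bond, drawn trans, with the methyl group on C6. C1-C2 rises to a double bond, with C2 as a methylene end. C8-C1 drops to a single bond. N3-N4 is the triple bond of dinitrogen.

The two levels differ in how the energy is computed, not in the structures: the geometries are those of B3LYP-D3(BJ)/def2-SVP; each reaction energy is taken between the separate, relaxed molecules of the two sides; the comparison is of electronic energies in the gas phase.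

The reaction energy of this step is -38.1 kcal/mol at B3LYP/def2-SVP, -33.6 kcal/mol at B3LYP-D3(BJ)/def2-SVP: the reaction energy shifts by +4.5 kcal/mol.

Within the class, over 345 counted steps, the shift has a median of +3.9 kcal/mol, eight of ten from +3.3 kcal/mol to +5.6 kcal/mol; this step, one of those counted, lies inside that span.

With a further step of this class in hand, add 3.9 kcal/mol to its reaction energy at B3LYP/def2-SVP to estimate the one at B3LYP-D3(BJ)/def2-SVP, give or take 1.7 kcal/mol, as far as that span reaches from the median; the margin tells how well the one level can stand in for the other in this class, not how accurate either is.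

For this step the rule yields -38.1 kcal/mol plus 3.9 kcal/mol, that is -34.2 kcal/mol, against -33.6 kcal/mol at B3LYP-D3(BJ)/def2-SVP; the two values lie 0.6 kcal/mol apart, inside the margin.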